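`C/[N:1]=[C:2](\c1cccc(C#N)c1)[N:7]=[N+:5]=[N-:8]`

Note to self, reading the drawing: C2 carries the aryl ring with its cyano group in the meta position, and N1, double-bonded to C2, carries a methyl group. C2 also holds N7, the near end of the azide chain N7, N5, N8, so the methyl-bearing nitrogen and the azide sit on the same carbon.

The reaction as drawn: `C/[N:1]=[C:2](\c1cccc(C#N)c1)[N:7]=[N+:5]=[N-:8]>>C[n:1]1[c:2](-c2cccc(C#N)c2)[n:7][n:5][n:8]1`.

As drawn, from left to right, this step is an azide-tetrazole ring closure.

The new bond is N1-N8. The product holds a five-membered ring of four nitrogens and one carbon.

What should it cost? The forecaster reasoned that no bond breaks here. It reasoned that the cost lies in bending the azide and in bringing N1 and N8 together. A rotation about C2-N7 should be needed for that. The conformer reached by it should sit above the lowest minimum and should add to the barrier. The forecaster thought the methyl group on N1 should lower the barrier slightly. It thought the meta cyano group should raise it slightly by induction. It judged that the two effects should largely cancel.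

And the energy of the whole step? The forecaster expected a negative reaction energy because an aromatic ring forms and no bonds are lost. It thought the lost cumulated bonding of the azide should temper that gain.

Time for the calculation. The level is ωB97M-V/def2-TZVP//B3LYP-D3(BJ)/def2-SVP in the gas phase and the energies are given in electronic energy, unless something else is named; a barrier is counted from the reactant at its lowest located minimum.

For the climb itself, the calculation finds a 13.9 kcal/mol barrier in electronic energy above the reactant at its lowest located minimum at ωB97M-V/def2-TZVP//B3LYP-D3(BJ)/def2-SVP in the gas phase.

The blind forecast of 19.0 kcal/mol for the barrier in electronic energy above the reactant at its lowest located minimum at ωB97M-V/def2-TZVP//B3LYP-D3(BJ)/def2-SVP in the gas phase was 5.1 kcal/mol too high.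

Where does the count start? The reactant end of the path offers a starting point of its own, and from there the climb comes out as a 13.9 kcal/mol barrier in electronic energy above the minimum at the reactant end of the path at ωB97M-V/def2-TZVP//B3LYP-D3(BJ)/def2-SVP in the gas phase.

Now the same geometries under other levels. On the geometries optimised at B3LYP-D3(BJ)/def2-SVP, the saddle point's and those of the minima on both sides, the barrier in electronic energy above the reactant at its lowest located minimum in the gas phase comes to 13.1 kcal/mol at B3LYP-D3(BJ)/def2-SVP, 12.2 kcal/mol at B3LYP/6-31G(d), 15.7 kcal/mol at M06-2X/6-311+G(d,p) and 13.9 kcal/mol at ωB97M-V/def2-TZVP.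

Each level can also be set against the geometry's own. In electronic energy in the gas phase, the change from B3LYP-D3(BJ)/def2-SVP to B3LYP/6-31G(d)//B3LYP-D3(BJ)/def2-SVP moves the barrier, counted from the reactant at its lowest located minimum, by 1.0 kcal/mol, which counts as about the same.

In electronic energy in the gas phase, the change from B3LYP-D3(BJ)/def2-SVP to M06-2X/6-311+G(d,p)//B3LYP-D3(BJ)/def2-SVP raises the barrier, counted from the reactant at its lowest located minimum, by 2.6 kcal/mol.

Last question: where does the step lead?

The step has a reaction energy of -17.7 kcal/mol in electronic energy between the minima at the two ends of the path at B3LYP-D3(BJ)/def2-SVP in the gas phase.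

It has a reaction energy of -23.0 kcal/mol in electronic energy between the minima at the two ends of the path at ωB97M-V/def2-TZVP//B3LYP-D3(BJ)/def2-SVP in the gas phase.

It also has a reaction energy of -23.0 kcal/mol in electronic energy between the separate, relaxed molecules of the two sides at ωB97M-V/def2-TZVP//B3LYP-D3(BJ)/def2-SVP in the gas phase.

The blind forecast of -12.0 kcal/mol for the reaction energy in electronic energy between the separate, relaxed molecules of the two sides at ωB97M-V/def2-TZVP//B3LYP-D3(BJ)/def2-SVP in the gas phase was 11.0 kcal/mol too high.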